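`C[C:8](=[CH2:5])[C:4](N)(O)[NH:6]C`

Which bonds between C4, C5, N6 and C8 have to be made and broken in `C[C:8](=[CH2:5])[C:4](N)(O)[NH:6]C>>C[C:8]1([NH:6]C)[CH2:5][C:4]1(N)O`? In this step a carbon-carbon bond forms, a carbon-nitrogen bond forms, a carbon-nitrogen bond breaks and a carbon-carbon double bond becomes a single bond; the steps of its class, steps that start from one molecule, taken from two public data sets and computed anew, all share this pattern of bonds between the same elements. The sorting looks at the changing bonds and at which of them share an atom, at nothing beyond in the molecule; the members hold up to 10 non-hydrogen atoms.

What does the reactant carry at these atoms? It is an open chain in which C8 holds a methyl group and is doubly bonded to C5, a methylene end. C8 is also joined to C4, a saturated carbon that bears an amino group, a hydroxyl group and N6. That nitrogen belongs to a methylamino group, and it bears one methyl group and one hydrogen.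

Where do the bonds go? C4-N6 breaks, which takes the methylamino group off C4, and N6-C8 forms, which places that group on C8. C8-C5 drops to a single bond. C4-C5 forms as a new bond to the methylene end.

What do the reacting atoms make at the saddle point? There C4, C5, N6 and C8 form a ring of four atoms.

What is new in the product? It holds a three-membered carbon ring made up of C4, C5 and C8. C8 now bears the methyl group and the methylamino group, and C4 bears the amino and hydroxyl groups.

Electronic energies in the gas phase, barriers from the minimum at the reactant end of the path; both levels on geometries from B3LYP-D3(BJ)/def2-SVP.

+4.7 kcal/mol: by so much this step's barrier moves from B3LYP-D3(BJ)/def2-SVP, 78.0 kcal/mol, to ωB97M-V/def2-TZVP, 82.7 kcal/mol. For that change the class's median is -1.7 kcal/mol over 182 steps computed alike; eight of ten lie between -3.8 kcal/mol and +2.4 kcal/mol; this step lies over the upper end of that span. Here the allowance outweighs the class's median move, -1.7 kcal/mol; the barrier at ωB97M-V/def2-TZVP of a next step computed alike is estimated by its barrier at B3LYP-D3(BJ)/def2-SVP with the class's median added, give or take 4.1 kcal/mol: in the class itself that held for eight of ten or more of the steps. This step's own barriers, 78.0 kcal/mol at B3LYP-D3(BJ)/def2-SVP and 82.7 kcal/mol at ωB97M-V/def2-TZVP, differ by 4.7 kcal/mol; the sum with the median, 76.3 kcal/mol, is 6.4 kcal/mol off, outside the allowance; here the barrier at B3LYP-D3(BJ)/def2-SVP taken as it is lies nearer than the sum. This step is itself among the 182 steps counted.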